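Question: which bonds have to be made and broken in `CO[C:6]1=[CH:11][C@H:5]2[O:3][C:8](=O)[C@@H:2]1[C:1](C=O)=[C:7]2C>>CO[c:6]1[cH:11][cH:5][c:7](C)[c:1](C=O)[cH:2]1.O=[C:8]=[O:3]`, and what does the calculation give for the barrier of this step?

As drawn, from left to right, this step is a retro-Diels-Alder loss of carbon dioxide from the bicyclic adduct of a 2-pyrone and an alkyne.

The bonds to be broken are C2-C8 and C5-O3, and no bond has to be made between atoms that are apart in `CO[C:6]1=[CH:11][C@H:5]2[O:3][C:8](=O)[C@@H:2]1[C:1](C=O)=[C:7]2C`. That reactant has C2 and C5 as its bridgeheads, each bearing one hydrogen. Three bridges of two atoms join them: C6 and C11, drawn with a double bond between them; C1 and C7, also doubly bonded; and C8 and O3, the ester bridge, in which C8 carries the carbonyl oxygen. C6 bears the methoxy group and is bonded to C2, while C11 bears a hydrogen and is bonded to C5. C1 bears the formyl group and is bonded to C2, and C7 bears the methyl group and is bonded to C5. Breaking C2-C8 and C5-O3 frees the ester bridge, and O3-C8 rises to a double bond in `O=[C:8]=[O:3]`, made up of C8, O3 and the carbonyl oxygen. The six-membered carbon ring of C1, C2, C5, C6, C7 and C11 is now the benzene ring of `CO[c:6]1[cH:11][cH:5][c:7](C)[c:1](C=O)[cH:2]1`, in which C2 and C5 each bear a hydrogen.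

On geometries from B3LYP-D3(BJ)/def2-SVP throughout: electronic energies in the gas phase, with barriers from the reactant at its lowest located minimum. -0.5 kcal/mol: by so much this step's barrier moves from B3LYP/def2-SVP, 15.7 kcal/mol, to B3LYP-D3(BJ)/def2-SVP, 15.2 kcal/mol. The class's own record, 357 steps computed alike: a median move of -0.4 kcal/mol, eight of ten from -0.7 kcal/mol to -0.1 kcal/mol: this step lies inside that span. For a next step computed alike expect the barrier at B3LYP-D3(BJ)/def2-SVP within 0.3 kcal/mol of its barrier at B3LYP/def2-SVP plus the class's median: of the steps counted, eight of ten or more bear that out. With nothing added this step's barriers at B3LYP/def2-SVP and at B3LYP-D3(BJ)/def2-SVP lie 0.5 kcal/mol apart; the sum with the median, 15.3 kcal/mol, is 0.1 kcal/mol off, within the allowance. This step belongs to the 357 steps counted.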